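`CCOc1cc[c:9]2c(c1)[c:5]([C:6](=[O:2])[O-:8])[n:1][o:3]2`

The reactant is a bicycle: a five-membered ring, holding a nitrogen bonded to an oxygen, is fused to a six-membered carbon ring that bears an ethoxy group. On the five-membered ring, C9 carries O3, O3 is bonded to N1, and N1 is double-bonded to C5. C5 bears the carboxylate group, whose carbon is C6 and whose oxygens are O2 and O8, with the formal negative charge on O8. The carbon next to C5 and C9 itself are the two fusion atoms. The step is drawn as `CCOc1cc[c:9]2c(c1)[c:5]([C:6](=[O:2])[O-:8])[n:1][o:3]2>>CCOc1cc[c:9]([O-:3])c([C:5]#[N:1])c1.[C:6](=[O:2])=[O:8]`. As drawn, from left to right, this step is a Kemp decarboxylation, in which a 1,2-benzisoxazole-3-carboxylate loses carbon dioxide as the N-O bond breaks, drawn as one step. Two bonds break as drawn: C6-C5, which joins the carboxylate group to the ring, and N1-O3, which lies inside the ring. C6 leaves with O2 and O8 as carbon dioxide, and O8-C6 rises to a double bond. C5-N1 rises to a triple bond, so C5 and N1 become a cyano group on the benzene ring. O3 stays on C9 and carries the negative charge in the drawn product.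

The path comes next. The level is B3LYP-D3(BJ)/ma-def2-SVP (with p functions on hydrogen) in a conductor-like polarizable continuum model of acetonitrile, the energies are given in electronic energy and a barrier is counted from the minimum at the reactant end of the path, unless something else is named; the geometries were optimised in that medium too. The bond orders are of Wiberg's kind, in the IAO basis and the charges are IAO charges. The bonds to look at are C6-C5 and N1-O3. In the calculation, 4% into the stretch of the path in which the bonds change, the electronic energy at B3LYP-D3(BJ)/ma-def2-SVP (with p functions on hydrogen) in a conductor-like polarizable continuum model of acetonitrile stands at 5.0 kcal/mol above the minimum at the reactant end of the path; C6-C5 is 1.56 Å long (bond order 0.87), N1-O3 is 1.50 Å long (0.97). Where along this stretch does the transition state lie? The transition state is reached at 57% of the stretch of the path in which the bonds change. How high does the path climb to reach it? The calculation has a barrier that comes to 22.8 kcal/mol in electronic energy above the minimum at the reactant end of the path at B3LYP-D3(BJ)/ma-def2-SVP (with p functions on hydrogen) in a conductor-like polarizable continuum model of acetonitrile. Beside it stands a barrier that comes to 30.7 kcal/mol in electronic energy above the minimum at the reactant end of the path at ωB97M-V/def2-TZVP//B3LYP-D3(BJ)/ma-def2-SVP (with p functions on hydrogen) in a conductor-like polarizable continuum model of acetonitrile. How far have C6-C5 and N1-O3 come at the transition state? Early or late is judged here by the bond orders: on average the two breaking bonds have come 58% of their way at the transition state (early under 40%, late over 60%), which makes it central; the place on the way, in per cent of the stretch, is a second measure. Do C6-C5 and N1-O3 change together, or does one go ahead of the other? Along the path C6-C5 lags behind N1-O3. N1-O3 reaches half of its change at 43% of the stretch of the path in which the bonds change, and C6-C5 reaches half of its change at 59% of that stretch. Along the path the bonds change in one stage.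

Past the transition state the atoms to look at are still C5, C6, N1 and O3. On the computed path, 96% into the stretch of the path in which the bonds change, the electronic energy at B3LYP-D3(BJ)/ma-def2-SVP (with p functions on hydrogen) in a conductor-like polarizable continuum model of acetonitrile stands at 8.9 kcal/mol above the minimum at the reactant end of the path; C6-C5 is 2.25 Å long (bond order 0.09), N1-O3 is 2.49 Å long (0.06). From the point at 96% of that stretch the energy has 30.6 kcal/mol yet to fall to the minimum at the product end of the path. The step comes with a reaction energy that comes to -21.7 kcal/mol in electronic energy between the minima at the two ends of the path at B3LYP-D3(BJ)/ma-def2-SVP (with p functions on hydrogen) in a conductor-like polarizable continuum model of acetonitrile.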